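What could be seen before any number existed? Only the drawn structures, the bonds that change, and the question asked; no length, no energy, no bond order. The structures themselves say this: partner A is `[CH2:6]=[CH:3]/[CH:2]=[CH:7]/C`, which bears C2, C3, C6 and C7, and partner B is `[CH2:8]=[CH:5]C(=O)OCC#N`, which bears C5 and C8. C7 carries a methyl group, C6 is a methylene end, C5 carries the ester group, and C8 is the other methylene end. The whole change is `C/[CH:7]=[CH:2]/[CH:3]=[CH2:6].N#CCOC(=O)[CH:5]=[CH2:8]>>C[C@@H:7]1[CH:2]=[CH:3][CH2:6][CH2:8][C@@H:5]1C(=O)OCC#N`. The new bonds are C6-C8 and C7-C5, and the product holds a ring of six carbon atoms.

From that alone the forecaster reasoned that the ester group would make C8 the carbon readiest to take up electrons. It reasoned that the methyl group on C7 would push electron density toward C6, so that C6 and C8 should make the closer contact. The forecaster argued that the methyl group and the ester group meet at C7-C5, so that this contact should stay the longer one at the transition state. For the barrier, the forecaster thought that the methyl group would help somewhat and that the meeting of the two groups would take that help back. The forecaster judged that long forming bonds and reactant geometries still largely kept would place the transition state early.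

What has to be known at the outset is the geometry of the saddle point. In the optimised structure one finds C6-C8 at 2.02 Å at the transition state. On this contact between the two methylene ends, the forecast of 2.12 Å for C6-C8 came out 0.10 Å too long, which counts as a hit. And the other contact, where the two substituted carbons meet? There the same structure has C7-C5 at 2.58 Å. The forecast of 2.50 Å for C7-C5 came out 0.08 Å too short, which counts as a hit.

Is this really a saddle point, and what moves in it? The frequency analysis yields a single imaginary frequency of 455i cm-1, and C6-C8 makes up 85% of the stretching of the two forming bonds in the imaginary mode.

A length alone does not tell how much bonding exists, and a definition is needed here: the bond orders are of Wiberg's kind, in the IAO basis and the charges are IAO charges, at B3LYP-D3(BJ)/def2-SVP. By that definition C6-C8 has covered 48% of the way to its product bond order at the transition state, while C7-C5 has covered 22% of the way to its product bond order. Over the pair, the two forming bonds have made 35% of their change in bond order on average. As to where on the path the saddle point lies, the blind forecast that the transition state would be early holds: the transition state is early.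

Which way does charge go between the two molecules? At the saddle point partner A has given up 0.18 e of charge at the transition state.

How high is the climb? An energy means nothing until its convention is fixed: the level is ωB97M-V/def2-TZVP//B3LYP-D3(BJ)/def2-SVP in the gas phase and the energies are given in electronic energy, unless something else is named; a barrier is counted from the separated molecules. How much does the answer depend on the functional? The geometry's own method gives a 5.3 kcal/mol barrier in electronic energy above the separated molecules at B3LYP-D3(BJ)/def2-SVP in the gas phase. A second single point returns an 11.9 kcal/mol barrier in electronic energy above the separated molecules at M06-2X/def2-TZVP//B3LYP-D3(BJ)/def2-SVP in the gas phase. The reference for this text is a 13.1 kcal/mol barrier in electronic energy above the separated molecules at ωB97M-V/def2-TZVP//B3LYP-D3(BJ)/def2-SVP in the gas phase. Against that value, the blind forecast of 16.5 kcal/mol for the barrier in electronic energy above the separated molecules at ωB97M-V/def2-TZVP//B3LYP-D3(BJ)/def2-SVP in the gas phase came out 3.4 kcal/mol too high.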